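Both paths start from the same two molecules, `CC(C)=[N+]=[N-]` and `C=C(C)CCC`. In `C[C:3](C)=[N+:5]=[N-:8]`, C3 carries two methyl groups and a double bond to N5, and N5 carries a double bond to the terminal nitrogen N8. In `CCC[C:7](C)=[CH2:4]`, a double bond joins the methylene end C4 to C7, and C7 carries a methyl group and a propyl group. Both paths join C3 and N8 across that double bond, and a ring of five atoms closes. It holds C3, N5, N8, C4 and C7. On either path two bonds form, C3-N5 drops to a single bond and C4-C7 drops to a single bond.

Where do the paths part? C3 and N8 can each go to either end of the double bond, and that gives two ways of joining the same atoms. The first way is drawn here: `C[C:3](C)=[N+:5]=[N-:8].CCC[C:7](C)=[CH2:4]>>CCC[C@:7]1(C)[N:8]=[N:5][C:3](C)(C)[CH2:4]1`. In it, C3-C4 forms and N8-C7 forms. The product is `CCC[C@@:7]1(C)[CH2:4][C:3](C)(C)[N:5]=[N:8]1`, and its name is the substituted carbon at nitrogen path. C7 is bonded to N8 in this ring, and C4 stands between C3 and C7.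

The second way is drawn here: `C[C:3](C)=[N+:5]=[N-:8].CCC[C:7](C)=[CH2:4]>>CCC[C@@:7]1(C)[C:3](C)(C)[N:5]=[N:8][CH2:4]1`. In it, C3-C7 forms and N8-C4 forms. The product is `CCC[C@:7]1(C)[CH2:4][N:8]=[N:5][C:3]1(C)C`, and its name is the substituted carbon at carbon path. C3 and C7 are direct neighbours in this ring, each with its own substituents, and C4 is bonded to N8.

Three questions are open. How long are the new bonds at each transition state? How high is each barrier? Which path has the smaller barrier?

By bond order is meant the Wiberg bond order in the IAO basis, by charge the IAO charge, at B3LYP-D3(BJ)/def2-SVP.

Take the substituted carbon at nitrogen path. C3 meets C4 here, and N8 meets C7. What separates each pair at the saddle point? The optimised structure has 2.26 Å for C3-C4 and 2.31 Å for N8-C7 at the transition state of the substituted carbon at nitrogen path.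

Now the substituted carbon at carbon path, where C3 meets C7 and N8 meets C4. Its saddle point shows 2.36 Å for C3-C7 and 2.16 Å for N8-C4 at the transition state of the substituted carbon at carbon path. How do these two bonds compare in progress? N8-C4 and C3-C7 are about equally far along at the transition state of the substituted carbon at carbon path.

With both structures in hand, the next question is how high the two barriers stand. Energies are given in electronic energy at ωB97M-V/def2-TZVP//B3LYP-D3(BJ)/def2-SVP in the gas phase and a barrier is counted from the separated molecules, unless something else is named. Taking the two paths in turn, from the substituted carbon at carbon path to the substituted carbon at nitrogen path the barrier in electronic energy above the separated molecules at ωB97M-V/def2-TZVP//B3LYP-D3(BJ)/def2-SVP in the gas phase goes down by 4.3 kcal/mol, from 17.6 kcal/mol to 13.3 kcal/mol.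

That settles the question of the fork. The substituted carbon at nitrogen path is favoured over the substituted carbon at carbon path, of the paths computed.

What sets the two transition states apart? One question is where they stand on the way to the rings. The transition state is early in both paths.

Another question is how the charge lies on the atoms that are bonding. N8 is the atom to start with, as it is the nitrogen that finds a carbon partner on each path. The charge on N8 at the transition state of the substituted carbon at nitrogen path, -0.13 e, is more negative than that at the transition state of the substituted carbon at carbon path, -0.10 e. The methylene end comes next, with a charge of -0.32 e on C4 at the transition state of the substituted carbon at nitrogen path beside a charge of -0.31 e on C4 at the transition state of the substituted carbon at carbon path. At C3, the calculation has a charge of 0.04 e on C3 at the transition state of the substituted carbon at nitrogen path beside a charge of 0.02 e on C3 at the transition state of the substituted carbon at carbon path. At C7, the two saddle points carry a charge of 0.01 e on C7 at the transition state of the substituted carbon at nitrogen path and a charge of -0.01 e on C7 at the transition state of the substituted carbon at carbon path.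

What do the two rings come to, measured against the starting molecules? The reaction energy in electronic energy between the separate, relaxed molecules of the two sides at ωB97M-V/def2-TZVP//B3LYP-D3(BJ)/def2-SVP in the gas phase on the substituted carbon at nitrogen path, -44.4 kcal/mol, is lower than that on the substituted carbon at carbon path, -38.9 kcal/mol.

There remains the second pair of barriers, and the barrier in electronic energy above the separated molecules at B3LYP-D3(BJ)/def2-SVP in the gas phase on the substituted carbon at nitrogen path, 10.4 kcal/mol, is lower than that on the substituted carbon at carbon path, 14.2 kcal/mol.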